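When the ring of this molecule opens, which of its two breaking bonds has come further by the transition state? The step as drawn is `C[C@@:4]1(Oc2ccccc2)[CH2:9][O:8][C:7]1=O>>C[C:4](Oc1ccccc1)=[CH2:9].O=[C:7]=[O:8]`. As drawn, from left to right, this step is a loss of carbon dioxide from a beta-lactone ([2+2] cycloreversion to an alkene).

The reactant holds a ring of four atoms. Going round it, C4 carries a methyl group and a phenoxy group, C9 is a methylene carbon, O8 is the ring oxygen, and C7 is the carbonyl carbon. Two ring bonds have to break: C4-C7 and C9-O8. On the product side, C4-C9 rises to a double bond in the alkene, and O8-C7 rises to a double bond in carbon dioxide. Three questions are open from the drawing alone. How far has each of these bonds come at the transition state? Does charge collect on any ring atom? How high is the climb?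

The optimised reactant has C4-C7 at 1.55 Å at the reactant end of the path and C9-O8 at 1.46 Å. The saddle point shows lengths of 1.84 Å for C4-C7 and 2.06 Å for C9-O8 at the transition state. For what comes next, by bond order is meant the Wiberg bond order in the IAO basis, by charge the IAO charge, at B3LYP-D3(BJ)/def2-SVP. Turning to the breaking bonds, the bond order of C9-O8 at the transition state, 0.28, is smaller than that of C4-C7, 0.48. In terms of progress, C4-C7 has made 46% of its change in bond order at the transition state, and C9-O8 has made 70% of its change in bond order. C9-O8 is further along than C4-C7 at the transition state. The bonds gaining order stand at a C4-C9 bond order of 1.26 at the transition state and an O8-C7 bond order of 1.46.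

What of the charges at the two ends of the ring oxygen's bond to the carbonyl carbon? For O8 the calculation pairs a charge of -0.35 e on O8 at the reactant end of the path with a charge of -0.48 e on O8 at the transition state. For C7 it pairs a charge of 0.52 e on C7 at the reactant end of the path with a charge of 0.59 e on C7 at the transition state.

Where does this point lie between reactant and products? This is a central transition state, with a synchronicity of 0.80 at the transition state. The path runs in one stage.

Energies remain. Unless something else is named, barriers are counted from the minimum at the reactant end of the path and given in electronic energy, in the gas phase, at ωB97M-V/def2-TZVP//B3LYP-D3(BJ)/def2-SVP. The computed climb is a barrier of 45.1 kcal/mol at ωB97M-V/def2-TZVP//B3LYP-D3(BJ)/def2-SVP in the gas phase, in electronic energy, above the minimum at the reactant end of the path. For the whole step the calculation gives a reaction energy of -19.4 kcal/mol at ωB97M-V/def2-TZVP//B3LYP-D3(BJ)/def2-SVP in the gas phase, in electronic energy, between the minima at the two ends of the path.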